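`F/[CH:2]=[CH:7]/[O:5][CH2:6][C:8]#[CH:3]>>F[C@@H:2]([CH:3]=[C:8]=[CH2:6])[CH:7]=[O:5]`

`c1ccc(O/[CH:2]=[CH:7]/[O:5][CH2:6][C:8]#[CH:3])cc1>>c1ccc(O[C@@H:2]([CH:3]=[C:8]=[CH2:6])[CH:7]=[O:5])cc1`

The two reactions shown share their class: either one, taken from left to right as drawn, is a propargyl Claisen-type [3,3]-sigmatropic rearrangement to an allene.

The one change between the two structures is the group on C2: a fluorine atom in the fluoro member, and a phenoxy group, bound through its oxygen, in the phenoxy member. On the left-hand side each member is an open-chain enol ether: C2 is double-bonded to C7, C7 carries O5, and O5 is tied to the methylene carbon C6 of a propargyl chain that ends in the alkyne C8-C3. On the right-hand side each member is an aldehyde with an allene on its alpha carbon: C7 is the aldehyde carbon, O5 its oxygen and C2 the carbon next to it, and the allene runs from C3 through C8 to a methylene end at C6. The right-hand side has a new bond, C2-C3, and O5-C6 is lost. C7-O5 rises to a double bond and C2-C7 drops to a single bond. C6-C8 rises to a double bond, and C8-C3, triple on the left-hand side, is double on the right-hand side. The changed group stands directly on C2, an atom whose bonds change, on both sides. On the right-hand side C2 holds the group, one hydrogen, C7 and C3.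

Lower means more negative or less positive, and a lower member is named only where the two differ by more than 1.0 kcal/mol; one definition serves both members: right-hand side less left-hand side, taken between the reactant and the product, each at its lowest located minimum; neither the level nor the medium changes: each number is a reaction energy at B3LYP-D3(BJ)/def2-SVP in the gas phase; the four numbers rest on the structures optimised at B3LYP-D3(BJ)/def2-SVP, on which the harmonic frequencies are computed at the same level; in the free energies the temperature is 298.15 K and each molecule is an ideal gas at 1 atm.

The reaction energies in electronic energy are -26.6 kcal/mol (the fluoro member) and -25.3 kcal/mol (the phenoxy member): a difference of 1.3 kcal/mol, and the fluoro member lies lower.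

In free energy, -28.5 kcal/mol is computed as the reaction energy of the fluoro member, -26.4 kcal/mol as that of the phenoxy member; the fluoro member's reaction energy is the lower of the two, by 2.1 kcal/mol.

The difference, the phenoxy member's reaction energy less the fluoro member's, is itself a reaction energy: that of a formal exchange, the phenoxy member's reaction run forwards and the fluoro member's run backwards.

The shifts from electronic energy to free energy are -1.9 kcal/mol (the fluoro member) and -1.1 kcal/mol (the phenoxy member); that takes the difference from +1.3 kcal/mol to +2.1 kcal/mol: a change of 0.8 kcal/mol.

For 79 pairs from 54 reactions of the class, signs aside, the median is 1.2 kcal/mol for a reaction energy's shift and 0.9 kcal/mol for a difference's change, and 1.5 kcal/mol bounds the change in eight pairs out of ten; for the 69 pairs that can be ranked in electronic energy, the ranking in free energy is the same in 67, reversed in none and too close to call in 2; this pair was itself counted.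

On a further pair from this class, the difference in electronic energy is kept as the estimate in free energy, with 1.5 kcal/mol either way covering eight cases out of ten; the lower member stays the lower in 67 of 69 pairs that can be ranked; the 0.9 kcal/mol of a difference compares with 1.2 kcal/mol for a reaction energy on its own: larger, though not double; agreement between the two settings is counted; the accuracy of the harmonic treatment is a separate matter.

Carried over unchanged, this pair's difference would be off by 0.8 kcal/mol, within the 1.5 kcal/mol allowed; in electronic energy as in free energy, the lower reaction energy belongs to the fluoro member.

How often such an estimate holds was counted on some computed cases of the class; for further cases it may hold less often.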